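`C[Si](C)(C)[N:3]=[N+:1]=[N-:6].C/[CH:2]=[CH:4]/C=O>>C[Si](C)(C)[N:3]1[N:1]=[N:6][C@H:4](C=O)[C@H:2]1C`

`COc1ccc([N:3]=[N+:1]=[N-:6])cc1.C/[CH:2]=[CH:4]/C=O>>COc1ccc([N:3]2[N:1]=[N:6][C@@H:4](C=O)[C@@H:2]2C)cc1`

Taken from left to right as drawn, each of the two reactions is a 1,3-dipolar cycloaddition of an azide to an alkene.

Same in both reactions: the alkene on the left-hand side, `C/[CH:2]=[CH:4]/C=O`, with its double bond between C2 and C4, a methyl group on C2 and an aldehyde group on C4. Also the same: the azide chain of three nitrogens, N3, N1 and N6, with N1 in the middle, a formal plus charge on N1 and a formal minus charge on N6. In the trimethylsilyl member that alkene stands beside the azide `C[Si](C)(C)[N:3]=[N+:1]=[N-:6]`; in the 4-methoxyphenyl member it stands beside the azide `COc1ccc([N:3]=[N+:1]=[N-:6])cc1`.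

Right-hand sides: one molecule each, `C[Si](C)(C)[N:3]1[N:1]=[N:6][C@H:4](C=O)[C@H:2]1C` for the trimethylsilyl member and `COc1ccc([N:3]2[N:1]=[N:6][C@@H:4](C=O)[C@@H:2]2C)cc1` for the 4-methoxyphenyl member. Each holds a five-membered ring of N3, N1, N6, C4 and C2, and the formal charges are gone.

Bond changes, identical in both: N3-C2 forms and N6-C4 forms. As drawn, no bond breaks outright. C2-C4 drops to a single bond, and N3-N1 drops to a single bond.

The one changed group sits on N3, on both sides of each reaction, so it stands directly on an atom whose bonds change. In the trimethylsilyl member, N3 carries a silicon atom bearing three methyl groups. In the 4-methoxyphenyl member, N3 carries a carbon of a benzene ring, and the methoxy group stands on the ring carbon opposite that one.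

Either member's reaction energy is a difference between the separate, relaxed molecules of the two sides: right-hand side less left-hand side; the same structures, optimised at B3LYP-D3(BJ)/def2-SVP, are used for both kinds of energy, and the harmonic frequencies come from that level; which member has the lower, that is the more negative, reaction energy is said only for differences above 1.0 kcal/mol; only the kind of energy changes; level and medium stay B3LYP-D3(BJ)/def2-SVP and the gas phase; the zero-point-corrected energy of a molecule is its electronic energy together with what its harmonic vibrations hold at absolute zero.

In electronic energy the trimethylsilyl member shows a reaction energy of -17.3 kcal/mol, the 4-methoxyphenyl member one of -22.8 kcal/mol: a difference of 5.5 kcal/mol, and the 4-methoxyphenyl member lies lower.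

The trimethylsilyl member has a reaction energy of -13.7 kcal/mol in the zero-point-corrected energy, the 4-methoxyphenyl member one of -19.0 kcal/mol; the two differ by 5.3 kcal/mol, with the 4-methoxyphenyl member the lower.

Run the 4-methoxyphenyl member's reaction forwards and the trimethylsilyl member's backwards, on paper: the energy of that exchange is the 4-methoxyphenyl member's reaction energy less the trimethylsilyl member's.

From electronic energy to the zero-point-corrected energy, +3.6 kcal/mol is the shift of the trimethylsilyl member's reaction energy and +3.8 kcal/mol that of the 4-methoxyphenyl member's; that takes the difference from -5.5 kcal/mol to -5.3 kcal/mol: a change of 0.2 kcal/mol.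

For 837 counted pairs from 758 reactions of the class, this change of the kind of energy shifts a reaction energy by 4.0 kcal/mol and the difference within a pair by 0.2 kcal/mol, median sizes; in eight pairs out of ten the difference changes by at most 0.4 kcal/mol; for the 574 pairs that can be ranked in electronic energy, the ranking in the zero-point-corrected energy is the same in 556, reversed in none and too close to call in 18; this pair was itself counted for the class.

For one more pair from the class, the difference in electronic energy is kept as the estimate in the zero-point-corrected energy, with 0.4 kcal/mol either way covering eight cases out of ten; the lower member stays the lower in 556 of 574 pairs that can be ranked; single reaction energies are shifted at least twice as much, 4.0 kcal/mol against 0.2 kcal/mol in the median; whether the harmonic treatment is right in itself, these counts do not say.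

In this pair the difference changes by 0.2 kcal/mol, within the rule's 0.4 kcal/mol; and the 4-methoxyphenyl member keeps the lower reaction energy from electronic energy to the zero-point-corrected energy.

How often such an estimate holds was counted on some computed cases of the class; for further cases it may hold less often.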